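What sits on the reacting atoms? In `N#C[C:8]#[N+:5][O-:4]` the carbon C8 carries a cyano group and is joined to N5, which bears the positive formal charge, while O4 bears the negative one. In `O=C1CCC[CH:1]=[C:7]1F` the alkene carbon C7 carries a fluorine and stands next to the ring carbonyl. C1 carries a hydrogen and a ring methylene.

Which bonds must change to reach `N#C[C:8]1=[N:5][O:4][C@H:1]2CCCC(=O)[C@@:7]12F`? C8-C7 forms and O4-C1 forms. The reacting atoms close a ring of five atoms at the transition state.

What would one expect from the structures alone? The forecaster reasoned that both partners have density pulled out of them, and that such a pairing should push the barrier up. It reasoned that the dipole is reactive by nature, so the barrier should still stay moderate. For the reaction energy the forecaster argued that two pi bonds are traded for two sigma bonds, which should release energy. It expected that release to be trimmed by the loss of the enone's conjugation and by the fully substituted centre at C7.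

How high is the saddle point? A convention comes before any number: unless something else is named, an energy here is an electronic energy at ωB97M-V/def2-TZVP on geometries from B3LYP-D3(BJ)/def2-SVP in the gas phase, and a barrier is counted from the separated molecules. The calculation finds a barrier in electronic energy above the separated molecules at ωB97M-V/def2-TZVP//B3LYP-D3(BJ)/def2-SVP in the gas phase that comes to 14.5 kcal/mol. On this height, the blind forecast of 15.0 kcal/mol for the barrier in electronic energy above the separated molecules at ωB97M-V/def2-TZVP//B3LYP-D3(BJ)/def2-SVP in the gas phase was 0.5 kcal/mol too high, which counts as a hit. As for the product side: the blind forecast of -40.0 kcal/mol for the reaction energy in electronic energy between the separate, relaxed molecules of the two sides at ωB97M-V/def2-TZVP//B3LYP-D3(BJ)/def2-SVP in the gas phase was 6.1 kcal/mol too high.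

What does the kind of energy do to this number? With the vibrations' ground level included, going from electronic energy to electronic energy with zero-point energy at B3LYP-D3(BJ)/def2-SVP in the gas phase moves the barrier, counted from the separated molecules, by 0.2 kcal/mol, which counts as about the same. The enthalpy of activation is the difference in heat content between the saddle point and the starting molecules, thermal energy included. For it, going from electronic energy to enthalpy at B3LYP-D3(BJ)/def2-SVP in the gas phase moves the barrier, counted from the separated molecules, by 0.6 kcal/mol, which counts as about the same. The next kind is the free energy, where going from electronic energy to free energy (harmonic, 1 atm) at B3LYP-D3(BJ)/def2-SVP in the gas phase raises the barrier, counted from the separated molecules, by 11.1 kcal/mol. With the low modes treated otherwise, going from electronic energy to free energy (low modes after Grimme, 1 atm) at B3LYP-D3(BJ)/def2-SVP in the gas phase raises the barrier, counted from the separated molecules, by 11.7 kcal/mol. At the other standard state the computed result is a barrier in free energy (low modes after Grimme, 1 M) above the separated molecules at ωB97M-V/def2-TZVP//B3LYP-D3(BJ)/def2-SVP in the gas phase that comes to 24.3 kcal/mol.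

What do other levels give on the same geometries? Side by side, keeping the structures of the saddle point and of the minima on both sides as B3LYP-D3(BJ)/def2-SVP gave them, the barrier in electronic energy above the separated molecules in the gas phase is 11.4 kcal/mol at B3LYP-D3(BJ)/def2-SVP, 17.4 kcal/mol at B3LYP/6-31G(d), 14.4 kcal/mol at M06-2X/6-31G(d), 18.3 kcal/mol at M06-2X/def2-TZVP and 14.5 kcal/mol at ωB97M-V/def2-TZVP.

And a surrounding medium? For acetonitrile, going from the gas phase to the SMD (solvation model based on density) continuum model of acetonitrile at B3LYP-D3(BJ)/def2-SVP, in electronic energy, moves the barrier, counted from the separated molecules, by 0.5 kcal/mol, which counts as about the same. For toluene, going from the gas phase to the SMD (solvation model based on density) continuum model of toluene at B3LYP-D3(BJ)/def2-SVP, in electronic energy, raises the barrier, counted from the separated molecules, by 1.6 kcal/mol.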